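`C[C:3](=[O:4])[C@H:8](c1ccoc1)[SiH:9](C)C>>C/[C:3]([O:4][SiH:9](C)C)=[CH:8]/c1ccoc1`

`C[C:3](=[O:4])[C@@H:8](C1OCCO1)[SiH:9](C)C>>C/[C:3]([O:4][SiH:9](C)C)=[CH:8]/C1OCCO1`

Each of the two reactions drawn here, read from left to right, is a 1,3-shift of a silyl group from carbon to oxygen.

In both members the reacting core is the same: a ketone whose carbonyl carbon C3 bears a methyl group and the oxygen O4, and is joined to C8. C8 carries one hydrogen and a dimethylsilyl group, whose silicon is Si9. Each starting molecule is an alpha-silyl ketone. In both reactions, the new bond Si9-O4 forms and Si9-C8 breaks. C8-C3 rises to a double bond, and C3-O4 drops to a single bond. The silicon keeps its two methyl groups and its hydrogen. The one group that is changed stands directly on C8, a reacting atom. In the 3-furyl member it is a furan ring, five-membered with four carbons and one oxygen, joined to C8 through a ring carbon that has no bond to the ring oxygen. In the 1,3-dioxolan-2-yl member it is a saturated five-membered ring with three carbons and two oxygens, joined to C8 through the carbon between the two oxygens. The products are silyl enol ethers: O4 carries the dimethylsilyl group, C3 keeps its methyl group, and C8 keeps its hydrogen and the changed group.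

At 1.0 kcal/mol or less a gap counts as too close to call; the two barriers have one kind of zero: the reactant at its lowest located minimum; no structure is optimised anew for the other kind of energy: geometries and harmonic frequencies are those of B3LYP-D3(BJ)/def2-SVP; every barrier below is computed at B3LYP-D3(BJ)/def2-SVP in the gas phase; a free energy here means 298.15 K and an ideal gas at 1 atm for every molecule.

The 3-furyl member comes to a barrier of 35.2 kcal/mol in electronic energy, the 1,3-dioxolan-2-yl member to one of 34.7 kcal/mol; at 0.5 kcal/mol apart the two are too close to call.

In free energy, the 3-furyl member has a barrier of 33.9 kcal/mol and the 1,3-dioxolan-2-yl member one of 35.6 kcal/mol; between the two lies a gap of 1.7 kcal/mol, the 3-furyl member being the lower.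

The 3-furyl member's barrier moves by -1.3 kcal/mol from electronic energy to free energy, the 1,3-dioxolan-2-yl member's by +0.9 kcal/mol; taken as the 1,3-dioxolan-2-yl member's barrier less the 3-furyl member's, the gap is -0.5 kcal/mol in electronic energy and +1.7 kcal/mol in free energy, a move of 2.2 kcal/mol.

Taking the counted pairs of the class together, 196 pairs of 185 reactions, 0.4 kcal/mol is the median size of a barrier's move and 0.5 kcal/mol that of a gap's; eight of ten gaps move by 0.9 kcal/mol or less; of the 127 pairs whose gap is called in electronic energy, the order is kept in free energy by 105, turned round by none and too close to call for 22; the count holds this pair too.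

If a further pair of this class is in question, carry the gap over from electronic energy to free energy unchanged and allow 0.9 kcal/mol, which covers eight cases of ten; the barriers themselves move no further in this class: 0.4 kcal/mol in the median against 0.5 kcal/mol; how true the harmonic treatment is lies outside these numbers.

Worked on this pair: a move of 2.2 kcal/mol, beyond the 0.9 kcal/mol that eight of ten keep; and an order that cannot be called in electronic energy is called in free energy: the lower barrier is the 3-furyl member's.

How often such an estimate holds was counted on some computed cases of the class; for further cases it may hold less often.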